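What could the forecaster see, and what could it not see? No energy, no distance and no charge of any calculation reached it. What it had was the drawn reaction: `c1ccc(S[C:8]([CH:1]=[CH2:2])=[CH2:6])cc1.FC(F)[CH:7]=[O:9]>>FC(F)[C@@H:7]1[CH2:2][CH:1]=[C:8](Sc2ccccc2)[CH2:6][O:9]1`.

As drawn, from left to right, this step is a hetero-Diels-Alder reaction of a diene with a heterodienophile.

Partner A is `[CH2:2]=[CH:1][C:8](=[CH2:6])Sc1ccccc1`, which bears C1, C2, C6 and C8, and partner B is `[O:9]=[CH:7]C(F)F`, which bears C7 and O9.

What can anyone read off the drawing? The phenylthio group stands on C8, an inner carbon of the diene, and C2 and C6 are the two ends of that diene. The difluoromethyl group stands on C7, the carbonyl carbon of partner B. The drawing asks that C2-C7 and C6-O9 form, and these two new bonds close a ring of six atoms that holds O9. C1-C8 rises to a double bond. C2-C1 drops to a single bond, C8-C6 drops to a single bond, and C7-O9 drops to a single bond.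

What would somebody make of this with only the structures to go on? The forecaster reasoned that the phenylthio group would act as a pi donor and push electron density toward the ends of the diene. The forecaster judged that the difluoromethyl group would make C7 markedly electrophilic. It reasoned that the main flow of electrons should run from the diene into the carbonyl group. The forecaster expected such a well-matched pair to face a barrier below that of a plain aldehyde with an unsubstituted diene. The forecaster expected C2 to reach for C7 with the strongest contact. It reasoned that C6-O9 should stay clearly longer than C2-C7 because oxygen would be the less electrophilic end of the carbonyl group. Overall it expected a central transition state.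

Each of these claims needs its own test, and the calculation can supply one for each. How many stages does the path have? The path runs in one stage.

An energy means little until its terms are fixed. The setting, unless another is named: electronic energy, M06-2X/def2-TZVP//B3LYP-D3(BJ)/def2-SVP, the gas phase, with a barrier measured from the separated molecules.

What does it cost to bring the two molecules into the shape they have at the saddle point? The electronic distortion energy of partner A at B3LYP-D3(BJ)/def2-SVP in the gas phase, 24.1 kcal/mol, is larger than that of partner B, 13.9 kcal/mol. Against those costs stands an electronic interaction energy of -27.3 kcal/mol between the two distorted partners at the transition state at B3LYP-D3(BJ)/def2-SVP in the gas phase. The 24.1 kcal/mol of electronic energy to distort partner A, the 13.9 kcal/mol of electronic energy to distort partner B and the electronic interaction energy of -27.3 kcal/mol between them add up to the barrier of 10.7 kcal/mol in electronic energy above the separated molecules at B3LYP-D3(BJ)/def2-SVP in the gas phase.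

That still leaves the barrier in the setting named at the outset, and this is the figure to check. The calculation gives an 18.4 kcal/mol barrier above the separated molecules, in electronic energy at M06-2X/def2-TZVP//B3LYP-D3(BJ)/def2-SVP in the gas phase. The blind forecast of 18.0 kcal/mol for the barrier in electronic energy above the separated molecules at M06-2X/def2-TZVP//B3LYP-D3(BJ)/def2-SVP in the gas phase proved 0.4 kcal/mol too low, which counts as a hit.

The drawn equation as a whole carries a reaction energy of -35.1 kcal/mol between the separate, relaxed molecules of the two sides, in electronic energy at M06-2X/def2-TZVP//B3LYP-D3(BJ)/def2-SVP in the gas phase.

Where do the two new bonds stand at the saddle point? The optimised structure has a C2-C7 distance of 2.05 Å at the transition state. The forecast of 2.05 Å for C2-C7 proved exactly right, which counts as a hit.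

The carbon-oxygen bond in the making comes in with a C6-O9 distance of 2.07 Å. The forecast of 2.30 Å for C6-O9 proved 0.23 Å too long.

For scale, the finished ring has a C2-C7 distance of 1.54 Å at the product end of the path and a C6-O9 distance of 1.42 Å.

Distances are one measure, and the next measures need a definition. The charges are IAO charges and the bond orders are of Wiberg's kind, in the IAO basis, at B3LYP-D3(BJ)/def2-SVP.

What happens on the atoms that meet at the oxygen end? The calculation has O9 with a charge of -0.34 e at the reactant end of the path and O9 with a charge of -0.43 e at the transition state. Its partner there runs from C6 with a charge of -0.27 e at the reactant end of the path to C6 with a charge of -0.13 e at the transition state.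

And the bonds of the old skeleton? Along the diene carbons stand a C1-C8 bond order of 1.37, a C2-C1 bond order of 1.43 and a C8-C6 bond order of 1.47. The carbonyl group shows a C7-O9 bond order of 1.46.

How far have the new bonds come? The bond order of C2-C7 at the transition state, 0.45, is larger than that of C6-O9, 0.33. C2-C7 stands at 45% of its change in bond order at the transition state, and C6-O9 stands at 34% of its change in bond order. The two forming bonds have made 40% of their change in bond order on average. The blind forecast that the transition state would be central does not hold: the transition state is early.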